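`CC(=O)O/[CH:4]=[CH:8]/[CH:3]=[CH2:5].C=C[CH:7]=[O:1]`

Two bonds have to be made here: C5-C7 forms and C4-O1 forms. Four further bonds change their order in the same step: C3-C8 rises to a double bond, while C5-C3, C8-C4 and C7-O1 each drop to a single bond.

The four-carbon partner is the diene `CC(=O)O/[CH:4]=[CH:8]/[CH:3]=[CH2:5]`. In it, C4 and C8 are joined by a double bond, C8 and C3 by a single bond, and C3 and C5 by a double bond. C5 is the unsubstituted methylene end of the chain, with two hydrogens. C4 is the opposite end; it carries one hydrogen and an acetoxy group, whose ester oxygen is bonded directly to this reacting carbon.

The other partner is the aldehyde `C=C[CH:7]=[O:1]`, acrolein. C7 is its carbonyl carbon and O1 its carbonyl oxygen, and C7 carries one hydrogen and a vinyl group. The carbon-carbon double bond of that vinyl group has no part in the list of bonds that change.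

At the transition state the reacting atoms form a ring of six atoms, and the approach is exo.

The product is `C=C[C@@H:7]1[CH2:5][CH:3]=[CH:8][C@@H:4](OC(C)=O)[O:1]1`. It contains a six-membered ring that runs through C7, C5, C3, C8, C4 and O1, with five carbons, one oxygen and a single ring double bond, between C3 and C8. C5 is now a ring methylene lying between C7 and C3. The acetoxy group remains on C4, which also holds the ring oxygen O1 and one hydrogen. The vinyl group remains on C7, which is bonded to O1, C5 and one hydrogen. C4 and C7 flank O1, so both substituents stand on the ring carbons next to the ring oxygen, and both of these carbons are stereocentres as drawn.

A card of this reaction's class is counted over 36 reactions that we have computed ourselves, each with a path that joins its two ends; each is, as drawn, a hetero-Diels-Alder reaction of a diene with a heterodienophile; all of them are computed here along the path that takes the exo approach, and pair butadiene or a 1-substituted open-chain diene with an aliphatic aldehyde. The level is ωB97M-V/def2-TZVP//B3LYP-D3(BJ)/def2-SVP in the gas phase, the energies are electronic, and a barrier counts from the separated molecules. On the card the middle eight tenths of the barriers run from 21.1 kcal/mol to 30.8 kcal/mol, around a median of 27.4 kcal/mol. As an estimate for a member left out, the median of the others has a mean absolute error of 2.8 kcal/mol; for 50% of the members it lies within two kcal/mol. Made without this reaction, the estimate is 27.5 kcal/mol. Calculated, the barrier is 21.9 kcal/mol. Among the card's barriers this one lies inside the span that holds eight of ten. At 5.6 kcal/mol too high, the estimate's miss is larger than the card's mean error of 2.8 kcal/mol. At the saddle point, for C5-C7 eight of ten of the card's reactions have 2.00 Å to 2.19 Å, the card estimates 2.08 Å, and the calculation gives 2.12 Å; for C4-O1 eight of ten of the card's reactions have 1.87 Å to 2.05 Å, the card estimates 1.99 Å, and the calculation gives 1.95 Å. Judged by how far the bond changes have come, the transition state is central.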